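Bonds to keep straight in `COC(=O)[C:1]#[N+:6][N-:5]C.COC[C:9]#[CH:8]>>COC[c:9]1[c:1](C(=O)OC)[n:6][n:5](C)[cH:8]1`: C1-C9 and N5-C8 are the two that form, and nothing breaks outright. C1 carries the ester group and is triply bonded to N6, which bears the formal positive charge. N5 bears the formal negative charge and a methyl group. On the other partner, C9 holds the methoxymethyl group and C8 is the terminal carbon with its hydrogen. C1-N6, N6-N5 and C9-C8 all remain as links of the product ring, which has five atoms: C1, N6, N5, C8 and C9. Both formal charges are gone in the product. As drawn, from left to right, this step is a 1,3-dipolar cycloaddition of a nitrile imine to an alkyne.

Now the questions to settle for myself. How high is the barrier? Counted from where? How far does the number move when the structures stay fixed and only the method changes? And where does the step end?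

Convention for these notes: here the level is ωB97M-V/def2-TZVP//B3LYP-D3(BJ)/def2-SVP in the gas phase, energies are told in electronic energy and a barrier is measured from the separated molecules, save where something else is named. For the two free molecules, the calculation gives a 7.0 kcal/mol barrier at ωB97M-V/def2-TZVP//B3LYP-D3(BJ)/def2-SVP in the gas phase, in electronic energy, above the separated molecules.

Same saddle point, different zero. The two molecules also have a minimum where they sit together at the reactant end of the path, and that minimum is a starting point of its own. That zero gives an 11.2 kcal/mol barrier at ωB97M-V/def2-TZVP//B3LYP-D3(BJ)/def2-SVP in the gas phase, in electronic energy, above the complex of the two partners. How far apart do the two zeros lie at the level that made the geometries? Counted from the complex of the two partners the barrier in electronic energy at B3LYP-D3(BJ)/def2-SVP in the gas phase is 6.3 kcal/mol higher than counted from the separated molecules. One caution: in a basis of this size each partner borrows the other's basis functions once the two are close, which lowers the complex and the transition state by a few kcal/mol against the separated molecules (basis-set superposition).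

Next, the method, with nothing else touched. Worth having all five values in one line. Keeping the structures of the saddle point and of the minima on both sides as B3LYP-D3(BJ)/def2-SVP gave them, the barrier in electronic energy above the separated molecules in the gas phase is 2.9 kcal/mol at B3LYP-D3(BJ)/def2-SVP, 5.4 kcal/mol at M06-2X/6-31G(d), 9.1 kcal/mol at M06-2X/def2-TZVP, 6.1 kcal/mol at ωB97X-D/def2-SVP and 7.0 kcal/mol at ωB97M-V/def2-TZVP. I also want each shift written out on its own, one method at a time. To begin, from B3LYP-D3(BJ)/def2-SVP to M06-2X/6-31G(d)//B3LYP-D3(BJ)/def2-SVP the barrier, counted from the separated molecules, rises by 2.5 kcal/mol; both barriers are in electronic energy in the gas phase. With the triple-zeta basis, from B3LYP-D3(BJ)/def2-SVP to M06-2X/def2-TZVP//B3LYP-D3(BJ)/def2-SVP the barrier, counted from the separated molecules, rises by 6.2 kcal/mol; both barriers are in electronic energy in the gas phase. For the range-separated functional, from B3LYP-D3(BJ)/def2-SVP to ωB97X-D/def2-SVP//B3LYP-D3(BJ)/def2-SVP the barrier, counted from the separated molecules, rises by 3.2 kcal/mol; both barriers are in electronic energy in the gas phase.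

Last question: where the step leads. The step shows a reaction energy of -109.5 kcal/mol at B3LYP-D3(BJ)/def2-SVP in the gas phase, in electronic energy, between the minima at the two ends of the path. It also has a reaction energy of -112.8 kcal/mol at ωB97M-V/def2-TZVP//B3LYP-D3(BJ)/def2-SVP in the gas phase, in electronic energy, between the minima at the two ends of the path.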